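What exactly is "the barrier" of this step, if one saddle point can be quoted as several numbers?

Let us start with the structures and take the step as drawn: `C/[N:2]=[N+:8](\C)[N-:3]C(=O)C(F)(F)F.CO/[CH:6]=[CH:7]/C>>CO[C@@H:6]1[N:2](C)[N:8](C)[N:3](C(=O)C(F)(F)F)[C@H:7]1C`. In the nitrogen chain, N2 carries a methyl group, N8 carries a methyl group and the positive charge, and N3 carries the negative charge and a carbonyl group bearing a trifluoromethyl group. On the alkene, C6 carries a methoxy group and C7 carries a methyl group. The step drawn here, read from left to right, is a 1,3-dipolar cycloaddition of an azimine to an alkene. Two bonds form, N2-C6 and N3-C7, and a ring of five atoms closes. In the same step, N2-N8 drops to a single bond and C6-C7 drops to a single bond.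

Two questions are now open. How high is the saddle point above the two starting molecules? And how far does that height move when we change the kind of energy we quote?

Before any energy, we fix a convention: barriers are counted from the separated molecules; unless something else is named they are given in electronic energy, in the gas phase, at ωB97M-V/def2-TZVP//B3LYP-D3(BJ)/def2-SVP. For this step the calculation finds a barrier in electronic energy above the separated molecules at ωB97M-V/def2-TZVP//B3LYP-D3(BJ)/def2-SVP in the gas phase that comes to 13.4 kcal/mol.

Now take the kinds of energy one at a time. With zero-point energy included, the step has a barrier in electronic energy with zero-point energy above the separated molecules at ωB97M-V/def2-TZVP//B3LYP-D3(BJ)/def2-SVP in the gas phase that comes to 14.5 kcal/mol. Enthalpy is the next kind, and here the step has a barrier in enthalpy above the separated molecules at ωB97M-V/def2-TZVP//B3LYP-D3(BJ)/def2-SVP in the gas phase that comes to 13.9 kcal/mol. Free energy comes after that, with a barrier in free energy (harmonic, 1 atm) above the separated molecules at ωB97M-V/def2-TZVP//B3LYP-D3(BJ)/def2-SVP in the gas phase that comes to 28.8 kcal/mol. The treatment of low modes is the next choice, and it gives a barrier in free energy (low modes after Grimme, 1 atm) above the separated molecules at ωB97M-V/def2-TZVP//B3LYP-D3(BJ)/def2-SVP in the gas phase that comes to 29.0 kcal/mol.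

One more choice remains. The standard state fixes the concentration or pressure at which every species is counted in a free energy, and for dissolved species that means a fixed concentration in place of a fixed gas pressure. Taken on that concentration scale, the step has a barrier in free energy (harmonic, 1 M) above the separated molecules at ωB97M-V/def2-TZVP//B3LYP-D3(BJ)/def2-SVP in the gas phase that comes to 26.9 kcal/mol. The treatment of low modes on the same scale gives a barrier in free energy (low modes after Grimme, 1 M) above the separated molecules at ωB97M-V/def2-TZVP//B3LYP-D3(BJ)/def2-SVP in the gas phase that comes to 27.1 kcal/mol.

Where does the step lead? The step shows a reaction energy of -37.8 kcal/mol in electronic energy between the minima at the two ends of the path at ωB97M-V/def2-TZVP//B3LYP-D3(BJ)/def2-SVP in the gas phase. It also shows a reaction energy of -32.9 kcal/mol in electronic energy between the minima at the two ends of the path at B3LYP-D3(BJ)/def2-SVP in the gas phase.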